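Question: for `N/[N:2]=[C:8](\O)[C:4](=O)[CH2:6]O>>N[N:2]([C:8](O)=[C:4]=O)[CH2:6]O`, which bonds change, how far has each come at the saddle point, and how high is the barrier?

Read the drawn structures. In the reactant `N/[N:2]=[C:8](\O)[C:4](=O)[CH2:6]O`, C6 is a methylene carbon that carries a hydroxyl group and is bonded to the carbonyl carbon C4. C4 is bonded to C8, which carries a hydroxyl group of its own and is doubly bonded to N2. N2 carries an amino group. In the product `N[N:2]([CH2:6]O)[C:8](O)=[C:4]=O`, C6 with its hydroxyl group sits on N2, and C4 has only two neighbours, its oxygen and C8. Between the two pictures C6-N2 forms and C6-C4 breaks. The bond C8-C4 rises to a double bond, and C8-N2 drops to a single bond. The four reacting atoms N2, C8, C4 and C6 make a ring of four atoms at the transition state.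

What would one expect from the structures alone? The forecaster pictured the hydroxymethyl group shifting from one terminus to the other with C8 as the bridge. It reasoned that a migrating carbon in a four-membered arrangement must keep overlap with both termini at once, so the step should be costly. The forecaster thought that the hydroxyl group on C6 could stabilise partial positive charge there, so that cleavage would run ahead of bond formation. It reasoned further that the carbon-carbon bond is longer in the reactant than the carbon-nitrogen bond is in the product, which should also put the breaking bond further along. The forecaster judged the product to be less stable than the reactant, and it expected this to push the barrier up. Both contacts of C6 were expected to be stretched at the saddle point.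

Now the transition state itself. The calculation places C6 at 2.18 Å for C6-N2 and 2.36 Å for C6-C4 at the transition state. On the forming contact: the forecast of 2.05 Å for C6-N2 is 0.13 Å shorter than the calculated value and counts as a hit. On the breaking contact: the forecast of 2.15 Å for C6-C4 is 0.21 Å shorter than the calculated value.

How far has each bond come? A word on the measures: the charges are IAO charges and the bond orders are of Wiberg's kind, in the IAO basis, at B3LYP-D3(BJ)/def2-SVP on the data set's geometries. The calculation gives a bond order of 0.38 for C6-N2 at the transition state and a bond order of 0.25 for C6-C4. In shares of the change: C6-N2 has made 38% of its change in bond order, and C6-C4 has made 75% of its change in bond order. On the two changing bonds: the blind forecast that C6-C4 would be further along than C6-N2 at the transition state holds: C6-C4 is further along than C6-N2 at the transition state. The two bonds inside the frame show a bond order of 1.45 for C8-C4 at the transition state and a bond order of 1.19 for C8-N2. On the position of the saddle point between the two sides: the two forming and breaking bonds have made 56% of their change in bond order on average, and the transition state is central.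

Does C6 carry positive charge at the saddle point? The calculation gives a charge of -0.07 e on C6 at the transition state, beside a charge of -0.19 e on N2 and a charge of 0.26 e on C4. By this measure, the forecaster's idea of partial positive charge on C6 itself does not hold.

Only now the energies, and for these a convention is needed: the level is B3LYP-D3/TZVP in the gas phase and the energies are given in electronic energy, unless something else is named; a barrier is counted from the reactant as the data set optimised it on its own. The saddle point and the energies, at B3LYP-D3/TZVP, come from the RGD1 data set, which assigned the saddle point to this reaction with a trained classifier and reports no path followed from it at a DFT level; ours, on the data set's geometries, are the bond orders and charges, at B3LYP-D3(BJ)/def2-SVP. For the forward step the calculation gives a barrier of 93.1 kcal/mol in electronic energy at B3LYP-D3/TZVP in the gas phase (above the reactant as the data set optimised it on its own). On the barrier height: the blind forecast of 55.0 kcal/mol for the barrier in electronic energy at B3LYP-D3/TZVP in the gas phase (above the reactant as the data set optimised it on its own) lies 38.1 kcal/mol under the calculated value. Setting the two sides against each other, the calculation gives a reaction energy of 35.9 kcal/mol in electronic energy at B3LYP-D3/TZVP in the gas phase (between the molecules of the two sides, each as the data set optimised it on its own). For the way back the calculation gives a 57.2 kcal/mol reverse barrier in electronic energy at B3LYP-D3/TZVP in the gas phase (above the product as the data set optimised it on its own).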